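I start with what all four paths share. The diene is `Br/[CH:6]=[CH:9]/[CH:2]=[CH2:8]` and the dienophile is `O=C[C:7](Br)=[CH2:3]`. The diene chain runs C8, C2, C9, C6, with a bromine on C6 and a methylene end at C8. The dienophile has its methylene end at C3, and C7 carries a bromine and the aldehyde group. In every path the reacting atoms form a ring of six atoms, and the aldehyde's carbonyl group is s-cis to the double bond between C3 and C7. Two bonds form in every path. C2-C9 rises to a double bond. C8-C2 drops to a single bond, C9-C6 drops to a single bond, and the double bond between C3 and C7 drops to a single bond.

Now the fork. I see two ways to pair the ends. On the ortho side, C8-C3 forms and C6-C7 forms. C6 and C7 end up as neighbours in the new ring, so the two bromines stand on adjacent carbons. That gives `O=C[C@:7]1(Br)[CH2:3][CH2:8][CH:2]=[CH:9][C@H:6]1Br` by the exo path and `O=C[C@:7]1(Br)[CH2:3][CH2:8][CH:2]=[CH:9][C@@H:6]1Br` by the endo path. On the meta side, C8-C7 forms and C6-C3 forms. Now C3 stands between the two carbons that bear bromine. That gives `O=C[C@:7]1(Br)[CH2:8][CH:2]=[CH:9][C@@H:6](Br)[CH2:3]1` by the exo path and `O=C[C@:7]1(Br)[CH2:8][CH:2]=[CH:9][C@H:6](Br)[CH2:3]1` by the endo path. Within each pair the bonds are the same, and the drawn products differ only in the configuration at C6.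

So the open questions are clear to me. How far has each new bond come at each transition state? What barrier does each path show? Which pairing, and which name, has the lowest barrier? And how do the reaction energies stand beside the barriers?

I need my terms fixed before I follow anything. The bond orders are of Wiberg's kind, in the IAO basis and the charges are IAO charges, at B3LYP-D3(BJ)/def2-SVP. Then the energies: what follows is electronic energy at ωB97M-V/def2-TZVP on geometries from B3LYP-D3(BJ)/def2-SVP in the gas phase wherever nothing else is named, with each barrier counted from the separated molecules.

I take the exo ortho path. C8-C3 has covered 49% of the way to its product bond order at the transition state of the exo ortho path, and C6-C7 has covered 16% of the way to its product bond order. The calculation gives this path a barrier on the exo ortho path of 16.1 kcal/mol in electronic energy above the separated molecules at ωB97M-V/def2-TZVP//B3LYP-D3(BJ)/def2-SVP in the gas phase.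

Next I take the endo ortho path. C8-C3 has covered 49% of the way to its product bond order at the transition state of the endo ortho path, and C6-C7 has covered 14% of the way to its product bond order. This path shows a barrier on the endo ortho path of 15.0 kcal/mol in electronic energy above the separated molecules at ωB97M-V/def2-TZVP//B3LYP-D3(BJ)/def2-SVP in the gas phase.

I cross the fork to the exo meta path. C8-C7 has covered 24% of the way to its product bond order at the transition state of the exo meta path, and C6-C3 has covered 45% of the way to its product bond order. Here the climb comes to a barrier on the exo meta path of 17.6 kcal/mol in electronic energy above the separated molecules at ωB97M-V/def2-TZVP//B3LYP-D3(BJ)/def2-SVP in the gas phase.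

That leaves the endo meta path. C8-C7 has covered 23% of the way to its product bond order at the transition state of the endo meta path, and C6-C3 has covered 45% of the way to its product bond order. This one has a barrier on the endo meta path of 16.7 kcal/mol in electronic energy above the separated molecules at ωB97M-V/def2-TZVP//B3LYP-D3(BJ)/def2-SVP in the gas phase.

All four heights are on the page, and I can set them side by side. I begin with the ortho pair. The endo ortho path is favoured over the exo ortho path, of the paths computed. In numbers, going from the exo ortho path to the endo ortho path lowers the barrier in electronic energy above the separated molecules at ωB97M-V/def2-TZVP//B3LYP-D3(BJ)/def2-SVP in the gas phase by 1.1 kcal/mol, from 16.1 kcal/mol to 15.0 kcal/mol.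

I turn to the meta pair. Here the barrier in electronic energy above the separated molecules at ωB97M-V/def2-TZVP//B3LYP-D3(BJ)/def2-SVP in the gas phase on the exo meta path, 17.6 kcal/mol, and that on the endo meta path, 16.7 kcal/mol, are about the same.

Now I compare across the fork, exo with exo. Here the barrier in electronic energy above the separated molecules at ωB97M-V/def2-TZVP//B3LYP-D3(BJ)/def2-SVP in the gas phase on the exo meta path, 17.6 kcal/mol, is higher than that on the exo ortho path, 16.1 kcal/mol. Then I compare endo with endo. Here the barrier in electronic energy above the separated molecules at ωB97M-V/def2-TZVP//B3LYP-D3(BJ)/def2-SVP in the gas phase on the endo ortho path, 15.0 kcal/mol, is lower than that on the endo meta path, 16.7 kcal/mol. Over all four, the lowest barrier in electronic energy above the separated molecules at ωB97M-V/def2-TZVP//B3LYP-D3(BJ)/def2-SVP in the gas phase in the series is 15.0 kcal/mol, on the endo ortho path. The four paths span a range of 2.6 kcal/mol between the lowest and the highest value of the barrier in electronic energy above the separated molecules at ωB97M-V/def2-TZVP//B3LYP-D3(BJ)/def2-SVP in the gas phase in the series.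

What sets the transition states apart? I ask about their place along the path. The transition state is early in all four paths.

Which new bond has come further at each saddle point? On the ortho side, C8-C3 is further along than C6-C7 at the transition state of the exo ortho path, and C8-C3 is further along than C6-C7 at the transition state of the endo ortho path. On the meta side, at the transition state of the exo meta path, C6-C3 is further along than C8-C7, and at the transition state of the endo meta path, C8-C7 is less advanced than C6-C3.

What charge sits on C7, the carbon with the aldehyde group? The ortho side has -0.14 e on C7 at the transition state of the exo ortho path and -0.13 e on C7 at the transition state of the endo ortho path. The meta side has -0.12 e on C7 at the transition state of the exo meta path and -0.12 e on C7 at the transition state of the endo meta path.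

My last question concerns the products. In rising order of the reaction energy in electronic energy between the separate, relaxed molecules of the two sides at ωB97M-V/def2-TZVP//B3LYP-D3(BJ)/def2-SVP in the gas phase: the exo meta path, -50.0 kcal/mol, and the endo meta path, -49.9 kcal/mol, about the same; the exo ortho path, -47.7 kcal/mol, and the endo ortho path, -47.3 kcal/mol, about the same. Does the reaction energy go along with the barrier here? Among the four paths, in every pair that differs in both, the lower barrier in electronic energy above the separated molecules at ωB97M-V/def2-TZVP//B3LYP-D3(BJ)/def2-SVP in the gas phase goes with the higher reaction energy between the separate, relaxed molecules of the two sides; in one further pair the barrier differs though the reaction energy does not.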